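On the board we have `CC[S-:1].COc1ccc([S:6][S:5]C)cc1>>CC[S:1][S:5]C.COc1ccc([S-:6])cc1`. We begin with what sits on the reacting atoms. On the left, S1 is anionic and carries an ethyl group. S5 carries a methyl group and is bonded to S6. S6 stands directly on an aromatic ring, and that ring has a methoxy group in the para position. On the right, S5 still has its methyl group, S1 is its new neighbour, and S6 is the anionic sulfur on the ring.

The step drawn here, read from left to right, is a thiol-disulfide exchange, in which a thiolate attacks one sulfur of a disulfide and the other sulfur leaves as a thiolate. This calculation treats one thiolate anion and one disulfide in a continuum model of the solvent, with no explicit solvent molecule and with no thiol or added base.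

Partner A is `CC[S-:1]`, which bears S1, and partner B is `COc1ccc([S:6][S:5]C)cc1`, which bears S5 and S6. Two bonds are in play: S1-S5 forms and S5-S6 breaks. Both involve S5, the sulfur with the methyl group. What, then, is open? How long are these two bonds at the saddle point? What line do the three sulfur atoms take there? How high is the climb, and where does the step end?

We take the geometry now. The optimised saddle point has 2.71 Å for S1-S5 and 2.34 Å for S5-S6 at the transition state, with an angle S1-S5-S6 of 170° at the transition state. Its motion is described by a single imaginary frequency of 120i cm-1. For comparison, the path has an S5-S6 distance of 2.11 Å at the reactant end of the path and an S1-S5 distance of 2.09 Å at the product end of the path.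

Lengths alone leave one question open, so we add a second measure. By bond order is meant the Wiberg bond order in the IAO basis, by charge the IAO charge, at B3LYP-D3(BJ)/ma-def2-SVP (with p functions on hydrogen). How far has each bond come? The calculation finds a bond order of 0.33 for S1-S5 at the transition state and a bond order of 0.63 for S5-S6. Put as progress, S1-S5 stands at 33% of its change in bond order, and S5-S6 stands at 35% of its change in bond order. Where, then, does this point lie between reactant and product? Here the two forming and breaking bonds have made 34% of their change in bond order on average, and the transition state is early.

Which partner gives electrons? In the computed structure, partner A has given up 0.35 e of charge at the transition state, and partner B has taken up 0.35 e of charge at the transition state. We compare S1 at both points and see -0.93 e on S1 at the reactant end of the path and -0.59 e on S1 at the transition state. On S6 we see 0.01 e on S6 at the reactant end of the path and -0.23 e on S6 at the transition state. For the orbitals, the gap from the HOMO of partner A to the LUMO of partner B at B3LYP-D3(BJ)/ma-def2-SVP (with p functions on hydrogen), 3.4 eV, is smaller than the gap from the HOMO of partner B to the LUMO of partner A at B3LYP-D3(BJ)/ma-def2-SVP (with p functions on hydrogen), 7.0 eV.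

Now we come to energies. Energies are given in free energy (harmonic, 1 M) at ωB97M-V/def2-TZVP//B3LYP-D3(BJ)/ma-def2-SVP (with p functions on hydrogen) in a conductor-like polarizable continuum model of water and a barrier is counted from the complex of the two partners, unless something else is named; the geometries were optimised in that medium too. What does it cost to bend each partner into shape? Here the electronic distortion energy of partner B at B3LYP-D3(BJ)/ma-def2-SVP (with p functions on hydrogen) in a conductor-like polarizable continuum model of water, 6.6 kcal/mol, is larger than that of partner A, 0.1 kcal/mol. Next comes an electronic interaction energy of -8.7 kcal/mol between the two distorted partners at the transition state at B3LYP-D3(BJ)/ma-def2-SVP (with p functions on hydrogen) in a conductor-like polarizable continuum model of water.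

How high is the climb from the complex? The calculation gives a barrier of 9.8 kcal/mol above the complex of the two partners, in free energy (harmonic, 1 M) at ωB97M-V/def2-TZVP//B3LYP-D3(BJ)/ma-def2-SVP (with p functions on hydrogen) in a conductor-like polarizable continuum model of water. And where does the step end? It closes with a reaction energy of -7.5 kcal/mol between the minima at the two ends of the path, in free energy (harmonic, 1 M) at ωB97M-V/def2-TZVP//B3LYP-D3(BJ)/ma-def2-SVP (with p functions on hydrogen) in a conductor-like polarizable continuum model of water.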